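`O=c1o[cH:6][cH:9][cH:3][cH:2]1.CC(=O)/[CH:4]=[CH:1]/C(F)(F)F`

Bonds to make: C2-C1 and C6-C4, and no drawn bond has to break. The reaction as drawn: `O=c1o[cH:6][cH:9][cH:3][cH:2]1.CC(=O)/[CH:4]=[CH:1]/C(F)(F)F>>CC(=O)[C@H:4]1[C@H:6]2OC(=O)[C@H:2]([CH:3]=[CH:9]2)[C@@H:1]1C(F)(F)F`. As drawn, from left to right, this step is a Diels-Alder reaction of a 2-pyrone with an alkene.

Left side first. The pyrone `O=c1[cH:2][cH:3][cH:9][cH:6]o1` is a ring of five carbons and one oxygen. C6 is the ring carbon bonded to the ring oxygen, C2 is the ring carbon bonded to the carbonyl carbon, and C9 and C3 lie between them, with C9 joined to C6 and C3 joined to C2. The alkene `CC(=O)/[CH:4]=[CH:1]/C(F)(F)F` has C1-C4 as its double bond, with the acetyl group on C4 and the trifluoromethyl group on C1.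

Right side next. In `CC(=O)[C@@H:4]1[C@@H:1](C(F)(F)F)[C@H:2]2[CH:3]=[CH:9][C@@H:6]1OC2=O`, C1-C4 drops to a single bond. C2-C3 and C9-C6 are single bonds there too, and C3-C9 is the carbon-carbon double bond. The atoms C1, C2, C3, C9, C6 and C4 make up one carbocycle, and the ring oxygen and the carbonyl carbon span C2 and C6 as a bridge. So C4, with the acetyl group, ends up bonded to C6, next to the ring oxygen, and C1, with the trifluoromethyl group, ends up bonded to C2, next to the carbonyl carbon.

On to the path. The level is B3LYP-D3(BJ)/def2-SVP in the gas phase and the energies are given in electronic energy, unless something else is named; a barrier is counted from the complex of the two partners. Bond orders are Wiberg bond orders in the IAO basis.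

The atoms to watch are the pairs C2 and C1, C6 and C4. 27% into the stretch of the path in which the bonds change, the electronic energy at B3LYP-D3(BJ)/def2-SVP in the gas phase stands at 17.8 kcal/mol above the complex of the two partners; C2-C1 is 2.44 Å long (bond order 0.15), C6-C4 is 2.45 Å long (0.13).

Where does the transition state lie? The transition state lies at 51% of the stretch of the path in which the bonds change. How high is it? The calculation finds a barrier in electronic energy above the complex of the two partners at B3LYP-D3(BJ)/def2-SVP in the gas phase that comes to 23.0 kcal/mol. Beside it stands a barrier in electronic energy above the complex of the two partners at ωB97M-V/def2-TZVP//B3LYP-D3(BJ)/def2-SVP in the gas phase that comes to 25.2 kcal/mol.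

How far have the bond changes come at that point? Judged by how far the bond changes have come at the transition state, 41% on average (under 40% early, over 60% late), the transition state is central; the per cent of the stretch says where it lies on the way, which is another measure. Which of C2-C1 and C6-C4 has come further there? C2-C1 and C6-C4 are about equally far along at the transition state. And do these two bonds change together or one after the other? Along the path C2-C1 and C6-C4 change together. In detail, C2-C1 is half changed at 56% of the stretch of the path in which the bonds change, and C6-C4 is half changed at 58% of that stretch. Also, the path has a single stage.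

Back to the pairs C2 and C1, C6 and C4 once more. 74% into the stretch of the path in which the bonds change, the electronic energy at B3LYP-D3(BJ)/def2-SVP in the gas phase stands at 13.6 kcal/mol above the complex of the two partners; C2-C1 is 1.93 Å long (bond order 0.71), C6-C4 is 1.91 Å long (0.71). Note that the point at 74% of that stretch is not the path's end: its energy stands 28.6 kcal/mol above the minimum at the product end of the path. The calculation gives a reaction energy of -15.0 kcal/mol in electronic energy between the minima at the two ends of the path at B3LYP-D3(BJ)/def2-SVP in the gas phase.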